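Which bonds have to be made and broken in `O=C1CC[N+:2](=[CH2:9])[N-:6]1.CNC(=O)[CH:3]=[CH2:1]>>CNC(=O)[C@H:3]1[CH2:9][N:2]2CCC(=O)[N:6]2[CH2:1]1`? As drawn, from left to right, this step is a 1,3-dipolar cycloaddition of an azomethine imine to an alkene. Two bonds form, C9-C3 and N6-C1. None breaks, and C9-N2 and C3-C1 each drop to a single bond.

What is the first molecule? The azomethine imine `[CH2:9]=[N+:2]1CCC(=O)[N-:6]1` is a five-membered ring of N2, N6, a carbonyl carbon and two methylene carbons. N2 holds the formal positive charge and a double bond to the exocyclic methylene carbon C9. N6 holds the formal negative charge and is bonded to N2 and to the carbonyl carbon.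

What is the second? The alkene `[CH2:1]=[CH:3]C(=O)NC` has a methylene end, C1, and a second carbon, C3, that bears one hydrogen and the methylcarbamoyl group.

What do the new bonds build? In `CNC(=O)[C@H:3]1[CH2:9][N:2]2CCC(=O)[N:6]2[CH2:1]1`, C3, C9, N2, N6 and C1 make up a new five-membered ring, and both nitrogens, N2 and N6, belong to both rings. Neither nitrogen holds a formal charge, and C3 is a stereocentre.

Every structure stays as optimised in the gas phase; a solvent model changes the energy alone; the level is B3LYP-D3(BJ)/def2-SVP throughout, and the kind of energy is electronic; a barrier is counted from the separated molecules. The transition state computed for this step is the exo one. This step's barrier is 2.7 kcal/mol in the gas phase and 8.6 kcal/mol in a conductor-like polarizable continuum model of acetonitrile, and the shift is +5.9 kcal/mol. Taking the 221 counted steps of the class together, the shift of the barrier has +3.0 kcal/mol as its median and +1.4 kcal/mol to +5.1 kcal/mol as the span of eight in ten; this step, itself counted, lies above that span. With a further step of the class in view, to get the barrier in the conductor-like model of acetonitrile, add 3.0 kcal/mol to the one in the gas phase, the margin being 2.1 kcal/mol (so far does the span reach from its median); that margin is on the change of medium alone; the margin of this class is larger than half of its median shift (2.1 kcal/mol against 3.0 kcal/mol): in eight of ten counted steps the barrier shifts the same way, by +1.4 kcal/mol at one end and +5.1 kcal/mol at the other. For the step at hand, 2.7 kcal/mol plus 3.0 kcal/mol gives 5.7 kcal/mol, while the conductor-like model of acetonitrile gives 8.6 kcal/mol; the two lie 2.9 kcal/mol apart, outside the margin; with nothing added the gap would be 5.9 kcal/mol.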